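A: Here is the step. `[RhH:5]<-1(<-[C-:4]#[O+])(<-[P](C2CCCCC2)(C2CCCCC2)C2CCCCC2)(<-[C-]#[O+])<-[CH:1](=[CH2:3]1)[C@]1([C@@H](CO)O[C@H]([C@@H]1O)n1c2ncnc(N)c2nc1)O>>[Rh:5](<-[C-:4]#[O+])(<-[P](C1CCCCC1)(C1CCCCC1)C1CCCCC1)(<-[C-]#[O+])[C@H:1]([C@]1([C@@H](CO)O[C@@H](n2c3c(nc2)c(ncn3)N)[C@@H]1O)O)[CH3:3]`

B: As drawn, C3-H5 forms, and Rh5-H5 and Rh5-C3 break.

A: The step is a hydride shift from rhodium to the end carbon of a bound alkene.

B: What sits on the metal?

A: At the start Rh5 carries tricyclohexylphosphine and two carbon monoxide ligands. Rh5 also holds H5 and the alkene C1-C3 side-on, and C1 is bonded to a carbon of the sugar ring, which bears a hydroxyl group, with adenine on the same ring. The alkene starts turned across the bond from Rh5 to H5 and must line up on the way.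

B: What gave the numbers?

A: The neural network potential OrbMol v2 provided coordinates and energies.

B: The forecaster saw the drawing, the type of step and a note on the start, and no number. It took the start for a crowded metal hydride whose alkene had to turn into line first, perhaps with some reshuffling of the carbonyl and phosphine positions, and it counted part of that turning in the barrier. It judged hydride migration on this metal an easy step, helped by the carbonyls drawing electron density from the metal. It then added a little for the firm hold that the strongly donating phosphine gave the alkene, and a little more for Rh5 ending up on C1 beside a quaternary sugar carbon and the large phosphine. For the overall energy it thought the new carbon-hydrogen and metal-carbon bonds a good exchange for the lost metal-hydrogen bond and alkene pi bond. Against this it weighed a product with a vacant site and a hindered branched alkyl, partly repaid by relief of crowding, a possible agostic contact and a hydrogen bond from the neighbouring hydroxyl, and it settled on a step a little downhill. It pictured the saddle as a compact ring of Rh5, H5, C3 and C1, fairly early to central, with H5 still far from C3 and only a little stretched from Rh5.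

A: Now the calculation. OrbMol v2 aims to copy ωB97M-V/def2-TZVPD, and a small network trained at this level on like steps corrected the electronic energies.

B: Energies first, then.

A: Barriers start from the starting minimum, as gas-phase electronic energy. The path crosses a saddle point 14.3 kcal/mol above the start. The barrier comes from one starting conformer. The forecast of 13.0 kcal/mol for the barrier turned out 1.3 kcal/mol too low. The step ends 5.0 kcal/mol below its start. For end minus start the guess came to -3.0 kcal/mol, 2.0 kcal/mol too high. The electronic energies include no zero-point energy, while a hydrogen moves in this step.

B: And the atoms?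

A: Rh5-H5 is 1.56 Å before the step and 1.62 Å at the saddle. On Rh5-H5 at the saddle point the forecaster named 1.65 Å, which is 0.03 Å too long. C3-H5 goes from 1.59 Å in the transition structure to 1.09 Å after the step. For C3-H5 at the saddle point the guess came to 1.70 Å, 0.11 Å too long. At the transition state Rh5-C3 comes to 2.26 Å. At the transition state C1-C3 reads 1.42 Å; it is 1.40 Å before the step and 1.53 Å after the step. Rh5-C1 stands at 2.17 Å at the transition state. Rh5-C4 is 1.93 Å before the step and 1.97 Å at the saddle. The angle C1-Rh5-H5 is 77° at the saddle.

B: And the limits of the work?

A: Forms with the ligands rearranged were not computed. Only this one step of the cycle was calculated.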